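`O=c1o[cH:4][cH:7][c:8](C(F)(F)F)[cH:5]1.FC(F)(F)[C:2]#[CH:6]>>O=C1O[C@H:4]2[CH:7]=[C:8](C(F)(F)F)[C@@H:5]1[C:2](C(F)(F)F)=[CH:6]2`

`O=c1o[cH:4][cH:7][c:8](C(F)(F)F)[cH:5]1.CS[C:2]#[CH:6]>>CS[C:2]1=[CH:6][C@H:4]2OC(=O)[C@@H:5]1[C:8](C(F)(F)F)=[CH:7]2`

The two reactions shown share their class: either one, taken from left to right as drawn, is a Diels-Alder reaction of a 2-pyrone with an alkyne.

Single change between the two: the group on C2, a trifluoromethyl group in the trifluoromethyl member and a methylthio group, attached through sulfur, in the methylthio member. Left-hand side of each member: two molecules. One is the same pyrone in both, a six-membered ring with its ring oxygen, its carbonyl group and a trifluoromethyl group of its own on C8; its ring double bonds are drawn at C4-C7 and C5-C8. The other is a terminal alkyne, with C2 triple-bonded to C6 and a hydrogen on C6. Right-hand side: one bicyclic molecule, with C4 and C5 as bridgeheads and three two-atom bridges between them: the lactone's oxygen and carbonyl carbon, then C7 and C8, then C6 and C2.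

Two new bonds on the right: C5-C2 forms and C4-C6 forms. C8-C7 rises to a double bond. C7-C4 drops to a single bond, and so does C5-C8. C2-C6 drops from a triple to a double bond. No bond breaks outright and no atom leaves.

Where the changed group sits: directly on C2, one of the atoms whose bonds change. On the left C2 is an alkyne carbon; on the right it is a ring carbon bonded to C5 and double-bonded to C6.

Both reaction energies are defined alike: the difference between the separate, relaxed molecules of the two sides, with the left-hand side subtracted; structures are not part of the comparison: reactants and products are those of B3LYP-D3(BJ)/def2-SVP, and so are the harmonic frequencies; only the kind of energy changes; level and medium stay B3LYP-D3(BJ)/def2-SVP and the gas phase; lower means further towards the negative; at 1.0 kcal/mol or less apart, two reaction energies are too close to call; each free energy is that of ideal gases at 1 atm and 298.15 K; a product that is one molecule has less free motion than the two reactants had, and only the free energy counts that loss of entropy.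

For the reaction energy in electronic energy the calculation returns -45.4 kcal/mol for the trifluoromethyl member and -42.9 kcal/mol for the methylthio member; the trifluoromethyl member's reaction energy is the lower of the two, by 2.5 kcal/mol.

In free energy the reaction energy of the trifluoromethyl member is -27.8 kcal/mol and that of the methylthio member -24.4 kcal/mol: the trifluoromethyl member is lower in reaction energy by 3.4 kcal/mol.

The methylthio member's reaction energy less the trifluoromethyl member's equals the energy of an exchange on paper, in which the methylthio member's reaction runs forwards and the trifluoromethyl member's backwards.

As the kind of energy changes, the trifluoromethyl member's reaction energy shifts by +17.6 kcal/mol, the methylthio member's by +18.5 kcal/mol: the difference goes from +2.5 kcal/mol to +3.4 kcal/mol, a change of 0.9 kcal/mol.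

For 533 pairs from 315 reactions of the class, the median shift of a reaction energy is 17.9 kcal/mol in size, the median change of a difference 0.6 kcal/mol; eight in ten differences change by 1.9 kcal/mol or less; 414 pairs can be ranked in electronic energy, and in free energy the ranking is unchanged in 359, reversed in 2 and lost, as too close, in 53; this pair is part of that count.

Given a further pair from this class, the difference in free energy can be put equal to the one in electronic energy, a rule that is off by 1.9 kcal/mol or less eight times out of ten; of the 414 ranked pairs the ranking survives in 359; the 0.6 kcal/mol of a difference compares with 17.9 kcal/mol for a reaction energy on its own: at least double; what is measured is the change of the kind of energy, not the error of the harmonic treatment.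

The rule, applied to this pair, misses by 0.9 kcal/mol, within the 1.9 kcal/mol allowed; in electronic energy as in free energy, the lower reaction energy belongs to the trifluoromethyl member.

How often such an estimate holds was counted on some computed cases of the class; for further cases it may hold less often.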